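The forecaster saw the drawn structures, the list of bonds that change, the level and the medium. It saw no energy, no distance and no bond order from the calculation.

What do the structures say? The reactant `C[CH:8]1[C:3](=O)[O:9][C:4]1=O` is a ring of four atoms. C8 carries a methyl group and is joined to the two carbonyl carbons C3 and C4, and O9 bridges these two. The products are `C[CH:8]=[C:3]=O` and `O=[C:4]=[O:9]`. C8-C4 breaks and C3-O9 breaks. C8-C3 rises to a double bond, and C4-O9 rises to a double bond. The reacting atoms C8, C3, O9 and C4 are the ring itself.

How high did the climb look from the structures alone? The forecaster reasoned that opening the small ring to two stabilised fragments should give the reaction a pull toward the products. It expected this pull to keep the barrier down. The forecaster thought that the methyl group on C8 would add hardly anything to the cost.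

How long were the breaking bonds expected to be at the saddle point? The forecaster pictured the acyl-oxygen bond opening to leave a carboxylate-like piece at O9 and C4 and an acylium-like centre at C3. It reasoned that the carbon-carbon bond would give way afterwards. C3-O9 should therefore be the longer of the two, with both stretched and neither gone.

Where on the path was the saddle point expected? The forecaster reasoned that bonds only partway broken and double bonds only partway made should put the transition state in the middle of the path.

Now the geometry. The optimised reactant has a C8-C4 distance of 1.53 Å at the reactant end of the path and a C3-O9 distance of 1.41 Å. At the saddle point the carbon-carbon bond shows a C8-C4 distance of 1.73 Å at the transition state. For this bond, the forecast of 1.90 Å for C8-C4 came out 0.17 Å too long.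

The ring oxygen comes next, and the optimised saddle point has a C3-O9 distance of 2.20 Å. The forecast of 2.10 Å for C3-O9 came out 0.10 Å too short, which counts as a hit.

How far has each bond come? A convention is needed for that: charges are IAO charges and bond orders are Wiberg bond orders in the IAO basis, at B3LYP-D3(BJ)/def2-SVP. In these terms C8-C4 has covered 35% of the way to its product bond order at the transition state, and C3-O9 has covered 82% of the way to its product bond order. The bonds that build up stand at C8-C3 with a bond order of 1.21 and C4-O9 with a bond order of 1.48. Averaging over the pair, on average the two breaking bonds stand at 58% of their change in bond order. On the place of the saddle point along the path, the blind forecast that the transition state would be central holds: the saddle point is central.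

How high is the barrier? The convention for energies: barriers are counted from the minimum at the reactant end of the path; unless something else is named they are given in electronic energy, in the gas phase, at ωB97M-V/def2-TZVP//B3LYP-D3(BJ)/def2-SVP. The two other functionals give a barrier of 33.7 kcal/mol in electronic energy above the minimum at the reactant end of the path at B3LYP-D3(BJ)/def2-SVP in the gas phase and a barrier of 34.8 kcal/mol in electronic energy above the minimum at the reactant end of the path at M06-2X/def2-TZVP//B3LYP-D3(BJ)/def2-SVP in the gas phase. The reference functional yields a barrier of 35.0 kcal/mol in electronic energy above the minimum at the reactant end of the path at ωB97M-V/def2-TZVP//B3LYP-D3(BJ)/def2-SVP in the gas phase. As to the height, the blind forecast of 24.0 kcal/mol for the barrier in electronic energy above the minimum at the reactant end of the path at ωB97M-V/def2-TZVP//B3LYP-D3(BJ)/def2-SVP in the gas phase came out 11.0 kcal/mol too low.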